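The forecaster thought at once of a four-electron ring closure. The open chain `C=[C:9]=[C:1](C)/[C:3](C)=[N:4]/N` runs from the central allene carbon C9 through C1 and C3 to the imine nitrogen N4, which bears an amino group. C1 and C3 each carry a methyl group. In the product `C=[C:9]1[N:4](N)[C:3](C)=[C:1]1C` these four atoms make up a four-membered ring, with a methylene group left outside the ring on C9.

Which bonds have to change? As drawn, N4-C9 forms. C1-C9 drops to a single bond, C3-C1 rises to a double bond, and C3-N4 drops to a single bond. Nothing is cut out of the molecule and nothing is added to it.

How high did the climb look from the structures alone? The forecaster reasoned that a closure of this electron count should pass through a twisted arrangement in which the end orbitals rotate away from conjugation. It reasoned that such a passage would lack the stabilization that a six-electron closure enjoys. The small ring with one double bond inside and one outside was expected to be costly to build, and the forecaster thought that nothing would pay back the lost conjugation of allene and imine. The amino group on nitrogen and the two methyl groups were thought to help only slightly. The forecaster concluded that the barrier should be high.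

Where on the path did the saddle point seem to lie? The forecaster assumed that the product would stand above the open chain in energy. It inferred that the transition state should therefore look like the ring, and it expected the new bond to be already fairly short there.

What does the geometry of the saddle point look like? The reacting atoms form a ring of four, and the calculation gives N4-C9 at 1.98 Å at the transition state, with a single imaginary frequency of 425i cm-1. For the closed ring the calculation gives N4-C9 at 1.46 Å at the product end of the path.

How far have the bonds gone at that point? A word on terms: by bond order is meant the Wiberg bond order in the IAO basis, by charge the IAO charge, at B3LYP-D3(BJ)/def2-SVP. The calculation gives an N4-C9 bond order of 0.49 at the transition state, and N4-C9 has made 47% of its change in bond order. Around the ring the calculation gives a C1-C9 bond order of 1.39, a C3-C1 bond order of 1.34 and a C3-N4 bond order of 1.36. As for the course of the path, along the path the bonds change in one stage.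

Does charge move between the two ends that join? The calculation gives a charge of -0.17 e on N4 at the reactant end of the path and a charge of 0.04 e on C9. At the saddle point it gives a charge of -0.15 e on N4 at the transition state and a charge of 0.09 e on C9.

What does the closure cost? On the convention for the energies: what follows is electronic energy at ωB97M-V/def2-TZVP on geometries from B3LYP-D3(BJ)/def2-SVP in the gas phase wherever nothing else is named, with each barrier counted from the minimum at the reactant end of the path. Across the three methods, the same saddle point gives a barrier in electronic energy above the minimum at the reactant end of the path in the gas phase of 29.1 kcal/mol at B3LYP-D3(BJ)/def2-SVP, 32.5 kcal/mol at M06-2X/def2-TZVP and 31.3 kcal/mol at ωB97M-V/def2-TZVP. For the step from open chain to ring, the calculation gives a reaction energy of 3.4 kcal/mol in electronic energy between the minima at the two ends of the path at ωB97M-V/def2-TZVP//B3LYP-D3(BJ)/def2-SVP in the gas phase.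

The verdicts remain, item by item. On the barrier: the blind forecast of 37.0 kcal/mol for the barrier in electronic energy above the minimum at the reactant end of the path at ωB97M-V/def2-TZVP//B3LYP-D3(BJ)/def2-SVP in the gas phase came out 5.7 kcal/mol too high. On the length of the new bond: the blind forecast of 2.00 Å for N4-C9 at the transition state came out 0.02 Å too long, which counts as a hit. On the place of the saddle point along the path: the blind forecast that the transition state would be late does not hold: the transition state is central.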